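A: Read the drawn reactant `CC(C)[C:8]([N:9](C)[CH2:1][CH:2]=[CH2:5])=[CH2:4]`. N9 carries a methyl group, the allyl chain that runs from C1 through C2 to C5, and the carbon C8. C8 bears an isopropyl group and is double-bonded to the methylene C4.
B: And the product?
A: `CC(C)/[C:8](=[N:9]/C)[CH2:4][CH2:5][CH:2]=[CH2:1]`. C4-C5 forms and N9-C1 breaks. C8-N9 rises to a double bond and C4-C8 drops to a single bond. C1-C2 rises to a double bond and C2-C5 drops to a single bond. At the transition state the reacting atoms form a ring of six, in the boat shape.
B: What would one say from the structures alone?
A: The forecaster reasoned that the shift would run without an intermediate. It reasoned that the boat should cost extra against a chair, since the two allylic fragments would eclipse one another. The forecaster thought that the nitrogen lone pair would be partly delocalized and that the breaking bond would be only somewhat weakened. The isopropyl and methyl groups were expected to add little.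
B: And the reaction energy?
A: The forecaster argued that trading the carbon-nitrogen single bond for a carbon-carbon one should pay. It reasoned that the new imine double bond should pay as well, and that lost lone-pair conjugation would take a part back.
B: Which convention applies to the energies?
A: Here barriers are counted from the reactant at its lowest located minimum; unless something else is named they are given in electronic energy, in the gas phase, at ωB97M-V/def2-TZVP//B3LYP-D3(BJ)/def2-SVP. For this saddle point the calculation finds a barrier of 46.3 kcal/mol in electronic energy above the reactant at its lowest located minimum at ωB97M-V/def2-TZVP//B3LYP-D3(BJ)/def2-SVP in the gas phase.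
B: On that height?
A: The blind forecast of 37.0 kcal/mol for the barrier in electronic energy above the reactant at its lowest located minimum at ωB97M-V/def2-TZVP//B3LYP-D3(BJ)/def2-SVP in the gas phase came out 9.3 kcal/mol too low.
B: And across the step?
A: The two sides differ by a -8.3 kcal/mol reaction energy in electronic energy between the separate, relaxed molecules of the two sides at ωB97M-V/def2-TZVP//B3LYP-D3(BJ)/def2-SVP in the gas phase. The blind forecast of -17.0 kcal/mol for the reaction energy in electronic energy between the separate, relaxed molecules of the two sides at ωB97M-V/def2-TZVP//B3LYP-D3(BJ)/def2-SVP in the gas phase came out 8.7 kcal/mol too low.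
B: The same geometries at other levels?
A: Side by side, the barrier in electronic energy above the reactant at its lowest located minimum in the gas phase, always with the saddle point and the minima on both sides as optimised at B3LYP-D3(BJ)/def2-SVP, comes to 41.0 kcal/mol at B3LYP-D3(BJ)/def2-SVP, 40.3 kcal/mol at B3LYP/6-31G(d), 45.1 kcal/mol at PBE0-D3(BJ)/def2-SVP, 49.6 kcal/mol at ωB97X-D/def2-SVP and 46.3 kcal/mol at ωB97M-V/def2-TZVP. Against the geometry's own level, going from B3LYP-D3(BJ)/def2-SVP to B3LYP/6-31G(d)//B3LYP-D3(BJ)/def2-SVP, in electronic energy in the gas phase, moves the barrier, counted from the reactant at its lowest located minimum, by 0.7 kcal/mol, which counts as about the same. Next, going from B3LYP-D3(BJ)/def2-SVP to PBE0-D3(BJ)/def2-SVP//B3LYP-D3(BJ)/def2-SVP, in electronic energy in the gas phase, raises the barrier, counted from the reactant at its lowest located minimum, by 4.0 kcal/mol. Then going from B3LYP-D3(BJ)/def2-SVP to ωB97X-D/def2-SVP//B3LYP-D3(BJ)/def2-SVP, in electronic energy in the gas phase, raises the barrier, counted from the reactant at its lowest located minimum, by 8.6 kcal/mol.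
B: And a continuum around it?
A: For acetonitrile, going from the gas phase to the SMD (solvation model based on density) continuum model of acetonitrile at B3LYP-D3(BJ)/def2-SVP, in electronic energy, moves the barrier, counted from the reactant at its lowest located minimum, by 0.5 kcal/mol, which counts as about the same. For toluene, going from the gas phase to the SMD (solvation model based on density) continuum model of toluene at B3LYP-D3(BJ)/def2-SVP, in electronic energy, moves the barrier, counted from the reactant at its lowest located minimum, by 0.2 kcal/mol, which counts as about the same.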